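Start with what sits at the atoms that react in `CC[n:8]1[n:3][c:5](C2CC2)[o:9][c:2]1=O>>CC[N-:8][N+:3]#[C:5]C1CC1.O=[C:2]=[O:9]`. On N8 you have an ethyl group, on C5 a cyclopropyl group, and C2 carries a carbonyl oxygen. The reactant `CC[n:8]1[n:3][c:5](C2CC2)[o:9][c:2]1=O` is built on a five-membered ring, running N8, N3, C5, O9, C2 and back to N8, and neither nitrogen has a formal charge in it. The step drawn here, read from left to right, is a loss of carbon dioxide from a 1,3,4-oxadiazol-2(3H)-one to a nitrile imine. Which bonds break? Two of them: C5-O9 and N8-C2. What do those two breaks cut out of the ring? They cut out C2 and O9, and with the carbonyl oxygen on C2 these atoms make up `O=[C:2]=[O:9]`, where C2-O9 rises to a double bond. And what is the other product? It is the open chain `CC[N-:8][N+:3]#[C:5]C1CC1`. Look at its atoms one by one. C5 now has just two neighbours, N3 and the cyclopropyl carbon, and C5-N3 is drawn as a triple bond. N3 bears a formal positive charge. N8 bears a formal negative charge, and its neighbours are N3 and the ethyl carbon.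

Every barrier here is an electronic energy at B3LYP-D3(BJ)/def2-SVP; nothing was optimised in a solvent model: the gas-phase geometries are kept, and the energy in such a model is computed on them as they are; the zero of every barrier is the reactant at its lowest located minimum. In a conductor-like polarizable continuum model of acetonitrile this step's barrier is 46.2 kcal/mol; in the SMD (solvation model based on density) continuum model of acetonitrile it is 47.0 kcal/mol, and the shift is +0.8 kcal/mol. Taking the 111 counted steps of the class together, the shifts centre on a median of +0.5 kcal/mol, with eight of ten inside +0.2 kcal/mol to +0.8 kcal/mol; this step is one of the counted; it lies at the upper edge of that span. Should a further step of the class come up, to get the barrier in the SMD model of acetonitrile, add 0.5 kcal/mol to the one in the conductor-like model of acetonitrile; the margin on that is 0.3 kcal/mol, the span's greatest distance from the median; the margin is on the shift alone, not on how true either model is; more than half of the median shift is margin here (0.3 kcal/mol of 0.5 kcal/mol): the direction carries to a further step, the size much less so. Worked through for this step, 46.2 kcal/mol plus 0.5 kcal/mol equals 46.7 kcal/mol, and the calculation in the SMD model of acetonitrile has 47.0 kcal/mol, a distance of 0.3 kcal/mol, inside the margin; the barrier in the conductor-like model of acetonitrile, left as it is, lies 0.8 kcal/mol from the value computed in the SMD model of acetonitrile.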